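The imine `C/[N:1]=[CH:5]/c1cccc(Cl)c1` carries a methyl group on N1, and C5 carries one hydrogen and a phenyl ring with a chlorine at the meta position; N1 and C5 are joined by a double bond. In the amine borane `[BH3-:9][NH3+:6]`, B9 and N6 are bonded to each other. B9 bears three hydrogens, among them H9, and a formal negative charge. N6 bears three hydrogens, among them H6, and a formal positive charge. The two formal charges cancel, and the molecule is neutral overall. The reaction as drawn is `[BH3-:9][NH3+:6].C/[N:1]=[CH:5]/c1cccc(Cl)c1>>[BH2:9][NH2:6].C[NH:1][CH2:5]c1cccc(Cl)c1`. The step drawn here, read from left to right, is a transfer of two hydrogens from an amine borane to an imine.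

Two bonds break, H6-N6 and B9-H9, and two bonds form, H6-N1 and H9-C5. H6 passes from one nitrogen to another, from N6 to N1, while H9 passes from boron to carbon, from B9 to C5. Both hydrogens start on neighbouring atoms, N6 and B9, and end on neighbouring atoms, N1 and C5. In the same step, C5-N1 drops to a single bond. The methyl group, the chlorinated ring and the hydrogen already on C5 keep their bonds, as do the two remaining hydrogens on each of B9 and N6. In the amine `C[NH:1][CH2:5]c1cccc(Cl)c1`, N1 now bears the former H6 beside the methyl group and C5, and C5 now bears two hydrogens beside the ring. In `[BH2:9][NH2:6]`, B9 and N6 each bear two hydrogens and no formal charge.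

Both barriers are electronic energies in the gas phase, counted from the separated molecules, on geometries from B3LYP-D3(BJ)/def2-SVP. This step's barrier reads 12.4 kcal/mol at M06-2X/def2-TZVP and 13.8 kcal/mol at ωB97M-V/def2-TZVP, a move by +1.4 kcal/mol. The 52 steps of its class computed alike show +1.5 kcal/mol in the median for that change, eight of ten between +0.8 kcal/mol and +2.1 kcal/mol: this step lies inside that span. For a next step of this class computed alike: add the class's median to the barrier at M06-2X/def2-TZVP and allow for 0.7 kcal/mol: in eight of ten or more of these steps the sum lay that near the barrier at ωB97M-V/def2-TZVP. For this step the sum is 13.9 kcal/mol and the barrier at ωB97M-V/def2-TZVP 13.8 kcal/mol: 0.1 kcal/mol apart, within the allowance; taken as it is, the barrier at M06-2X/def2-TZVP misses that at ωB97M-V/def2-TZVP by 1.4 kcal/mol; this step is itself among the 52 steps counted.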